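`Cl[C:4]#[N+:9][O-:8].C1C[C:6](=[O:2])C1>>Cl[C:4]1=[N:9][O:8][C:6]2(CCC2)[O:2]1`

`[CH:4]#[N+:9][O-:8].C1C[C:6](=[O:2])C1>>C1C[C:6]2(C1)[O:8][N:9]=[CH:4][O:2]2`

Each of the two reactions drawn here, read from left to right, is a 1,3-dipolar cycloaddition of a nitrile oxide to a carbonyl group.

In both reactions the carbonyl partner is cyclobutanone, whose carbon C6 carries the double bond to O2 and belongs to a four-membered ring. In both, the other partner is a nitrile oxide, the chain C4, N9, O8, with a triple bond between C4 and N9, a positive formal charge on N9 and a negative one on O8. Two bonds form: C4-O2 closes between the nitrile oxide carbon and the carbonyl oxygen, and O8-C6 closes between the nitrile oxide oxygen and the carbonyl carbon. C4-N9 drops to a double bond, and O2-C6 drops to a single bond. The chloro member carries a chlorine atom on C4, and the hydrogen member carries a hydrogen atom there; C4 is itself an atom that gains a bond. The product of each member is a spiro compound in which a five-membered ring of C4, N9, O8, C6 and O2 shares C6 with the intact four-membered ring.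

Either member's barrier starts from the separated molecules; all barriers here are electronic energies from one level, B3LYP-D3(BJ)/def2-SVP; at 1.0 kcal/mol or less a gap counts as too close to call; each structure is the one optimised in the gas phase, and the solvent model is laid on it by a single point.

The chloro member's barrier stands at 8.4 kcal/mol and the hydrogen member's at 14.4 kcal/mol in the gas phase, a gap of 6.0 kcal/mol with the chloro member as the lower.

In a conductor-like polarizable continuum model of acetonitrile, the chloro member has a barrier of 12.2 kcal/mol and the hydrogen member one of 17.9 kcal/mol; the chloro member's is the lower by 5.7 kcal/mol.

The chloro member's barrier moves by +3.8 kcal/mol from the gas phase to the conductor-like model of acetonitrile, the hydrogen member's by +3.5 kcal/mol; with its sign, as the hydrogen member's barrier less the chloro member's, the gap reads +6.0 kcal/mol and then +5.7 kcal/mol: a move of 0.3 kcal/mol.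

Across 38 counted pairs of 39 reactions in this class, a barrier's move has a median size of 2.7 kcal/mol, a gap's move one of 0.3 kcal/mol, and eight of ten gaps move by no more than 0.5 kcal/mol; counted over the 33 pairs whose gap is called in the gas phase: the same order in the conductor-like model of acetonitrile in 32, the other order in none, too close to call in 1; the count holds this pair too.

When a further pair of the class is taken up, the estimate of the gap in the conductor-like model of acetonitrile is the gap in the gas phase, to within 0.5 kcal/mol in eight cases of ten; the barriers themselves move at least twice as far: 2.7 kcal/mol in the median against 0.3 kcal/mol; the 0.5 kcal/mol comes from the spread of the gaps' moves and holds nothing of the error of the continuum model.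

The gap of this pair moves by 0.3 kcal/mol, which lies within the 0.5 kcal/mol of eight in ten; the order of the two holds, with the chloro member the lower in the gas phase as in the conductor-like model of acetonitrile.

How often such an estimate holds was counted on some computed cases of the class; for further cases it may hold less often.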